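The discussion starts from the substituents around the reacting atoms, and these can be read straight from the drawn reaction: `C[C:1](/[N:4]=[CH:9]/N)=[CH2:2].C=[CH:7]C>>C=[C:7](C)[CH:9](N)[N:4]=[C:1](C)[CH3:2]`. In `[CH2:2]=[C:1](C)/[N:4]=[CH:9]/N`, C1 carries a methyl group and the terminal methylene carbon C2, and it is joined to N4. N4 is doubly bonded to C9, and C9 also carries an amino group, so C9 has two nitrogen neighbours. In `C=[CH:7]C`, C7 is the internal alkene carbon: it carries a methyl group, a terminal methylene group and the hydrogen H7. In `C=[C:7](C)[CH:9](N)[N:4]=[C:1](C)[CH3:2]`, C7 keeps its methyl and methylene groups and is bonded to C9. C9 keeps its amino group and is singly bonded to N4, and C1 now carries two methyl groups, one of them the former methylene carbon C2.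

The drawing therefore fixes what has to change. C2-H7 forms and C9-C7 forms, while C7-H7 breaks. C9-N4 drops to a single bond, C1-N4 rises to a double bond and C2-C1 drops to a single bond. The atoms C2, C1, N4, C9, C7 and H7 make up the ring of six atoms of the transition state.

From these structures alone, one would expect a demanding step. The forecaster reasoned that breaking a vinylic carbon-hydrogen bond would be the main cost. The forecaster expected two pi systems to be disrupted at once, and it concluded that the barrier would be high. Turning one alkene pi bond into a carbon-carbon single bond should repay that cost only in part. The forecaster pictured the moving hydrogen bridging two carbons of similar character in one cyclic transition state. Carbon-carbon bond formation and hydrogen transfer should then advance in concert. The forecaster assumed an overall change close to thermoneutral, and it reasoned that the transition state should be central. The path should then run in one stage.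

Three questions guide the reading of the path. How high is the saddle point, where does it stand, and do the bonds change together or one after the other? Unless something else is named, an energy here is an electronic energy at B3LYP-D3(BJ)/def2-SVP in the gas phase, and a barrier is counted from the complex of the two partners. By bond order is meant the Wiberg bond order in the IAO basis.

Three distances are worth watching along the way: the two contacts that are to become bonds, and the bond that H7 has to leave. At 2% of the stretch of the path in which the bonds change the electronic energy at B3LYP-D3(BJ)/def2-SVP in the gas phase is 19.1 kcal/mol above the complex of the two partners, with C2-H7 at 1.92 Å (bond order 0.05), C9-C7 at 2.53 Å (0.05), C7-H7 at 1.08 Å (0.88).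

The next place to look is the saddle point itself. The transition state lies at 52% of the stretch of the path in which the bonds change. Its height comes out as a barrier of 44.4 kcal/mol in electronic energy above the complex of the two partners at B3LYP-D3(BJ)/def2-SVP in the gas phase, beside a barrier of 49.7 kcal/mol in electronic energy above the complex of the two partners at ωB97M-V/def2-TZVP//B3LYP-D3(BJ)/def2-SVP in the gas phase. On the height of the climb, the blind forecast of 40.0 kcal/mol for the barrier in electronic energy above the complex of the two partners at B3LYP-D3(BJ)/def2-SVP in the gas phase was 4.4 kcal/mol too low. The blind forecast that the transition state would be central holds: judged by how far the bond changes have come, the transition state is central.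

What of the sequence of the bond changes? At the transition state, C2-H7 and C9-C7 are about equally far along, and C7-H7 and C2-H7 are about equally far along at the transition state. Bond by bond, C2-H7 reaches half of its change at 53% of the stretch of the path in which the bonds change, C9-C7 reaches half of its change at 56% of that stretch and C7-H7 reaches half of its change at 52% of that stretch. The blind forecast that the two bonds would change together along the path is left without a verdict here.

Beyond the saddle point, the same three distances are the ones to read again, now with H7 on the far side of the ring. At 75% of the stretch of the path in which the bonds change the electronic energy at B3LYP-D3(BJ)/def2-SVP in the gas phase is 26.9 kcal/mol above the complex of the two partners, with C2-H7 at 1.12 Å (bond order 0.84), C9-C7 at 1.94 Å (0.73), C7-H7 at 1.79 Å (0.09). At 75% of that stretch the path is not yet at its end: the energy there lies 35.0 kcal/mol above the minimum at the product end of the path. The calculation gives a reaction energy in electronic energy between the minima at the two ends of the path at B3LYP-D3(BJ)/def2-SVP in the gas phase that comes to -8.1 kcal/mol. At this level and between these minima, the step is more downhill than the nearly thermoneutral change that the forecaster assumed. The blind forecast that the path would run in one stage holds: the path has a single stage.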